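`COC(=O)[c:7]1[cH:6][cH:3]o[cH:1]1.C/[CH:5]=[N:9]/C`

Six reacting atoms make up the ring in which the bonds change at the saddle point: C1, C7, C6, C3, N9 and C5. The reaction as drawn is `COC(=O)[c:7]1[cH:6][cH:3]o[cH:1]1.C/[CH:5]=[N:9]/C>>COC(=O)[C:7]1=[CH:6][C@H:3]2O[C@@H:1]1[C@@H:5](C)[N:9]2C`.

The step drawn here, read from left to right, is a hetero-Diels-Alder reaction of a diene with a heterodienophile.

Which molecules meet? The diene is `COC(=O)[c:7]1[cH:6][cH:3]o[cH:1]1`, a furan in which C1 and C3 are the two carbons joined to the ring oxygen, with C7 and C6 between them. The heterodienophile is `C/[CH:5]=[N:9]/C`, an imine with its double bond between C5 and N9.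

What sits at the reacting atoms? C7 carries the methyl ester group, and C1, C6 and C3 each carry a hydrogen. C5 carries a methyl group and a hydrogen, and N9 carries a methyl group.

Which bonds change? C1-C5 forms, and C3-N9 forms. C1-C7 drops to a single bond, and so does C6-C3, while C7-C6 rises to a double bond. C5-N9 drops to a single bond. The saddle point is endo, with methyl as the reference group.

What is new in the product? In `COC(=O)[C:7]1=[CH:6][C@H:3]2O[C@@H:1]1[C@@H:5](C)[N:9]2C`, three bridges span C1 and C3: the ring oxygen, C7-C6 and C5-N9. Each of these two bridgehead carbons bears a hydrogen.

The two barriers told here count from the separated molecules; in this class two molecules meet at the saddle point; all at B3LYP-D3(BJ)/def2-SVP in the gas phase, the geometries and harmonic frequencies too. Zero-point energy is what a molecule's vibrations keep at absolute zero; a barrier takes in its change from starting point to saddle point. For this step the calculation gives 28.5 kcal/mol in electronic energy and 30.2 kcal/mol with zero-point energy: its correction is +1.7 kcal/mol. 630 steps of the class are counted: their median correction is +2.0 kcal/mol, and four of five run from +1.4 kcal/mol to +2.5 kcal/mol; this step's correction lies inside that range. A margin of 0.6 kcal/mol around the electronic barrier plus 2.0 kcal/mol took in at least four in five of these steps: keep it for a further step. Here: 30.5 kcal/mol by the sum, 30.2 kcal/mol by the calculation: 0.3 kcal/mol apart, inside the margin.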